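`C[C:9]#[N+:5][S-:7].C[C:1](C)=[CH:3]C=O>>C[C:9]1=[N:5][S:7][C@H:3](C=O)[C:1]1(C)C`

`C[C:9]#[N+:5][S-:7].C[C:1](C)=[CH:3]C1CC1>>C[C:9]1=[N:5][S:7][C@@H:3](C2CC2)[C:1]1(C)C`

Read from left to right, both reactions drawn here are of one class: each is a 1,3-dipolar cycloaddition of a nitrile sulfide to an alkene.

Both reactions start from the same nitrile sulfide, a chain in which a methyl group stands on C9, C9 is triple-bonded to N5, N5 carries the formal positive charge and S7 the formal negative charge. The partner in both is an alkene whose C1 bears two methyl groups and whose C3 bears one hydrogen. The new bond C9-C1 forms between the nitrile carbon and the alkene carbon with the two methyl groups, and the new bond S7-C3 forms between the terminal sulfur and the other alkene carbon. C1-C3 drops to a single bond, C9-N5 goes from triple to double, and no pair of atoms comes apart. The one change between the two reactions is the remaining substituent on C3, an atom that gains a bond: the formyl member has a formyl group there, a carbon doubly bonded to oxygen and bearing one hydrogen, and the cyclopropyl member has a cyclopropyl group, a three-membered carbon ring joined through one of its ring atoms. Each product is a five-membered ring of C9, N5, S7, C3 and C1, with a double bond between C9 and N5 and a single bond between N5 and S7; C3 is a stereocentre that carries the group of its member.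

Either member's barrier starts from the separated molecules; no lower barrier is named where the two lie within 1.0 kcal/mol; one set of geometries, from B3LYP-D3(BJ)/def2-SVP, serves both kinds of energy, and the harmonic frequencies come from there too; the level and the medium stay the same throughout: B3LYP-D3(BJ)/def2-SVP, in the gas phase; a free energy here means 298.15 K and an ideal gas at 1 atm for every molecule; the free energy, unlike the electronic energy, counts that two separate molecules give up free motion to reach one saddle point.

In electronic energy one finds a barrier of 5.8 kcal/mol for the formyl member and of 8.8 kcal/mol for the cyclopropyl member: the formyl member has the lower one, by 3.0 kcal/mol.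

For the formyl member the barrier in free energy is 19.4 kcal/mol, for the cyclopropyl member it is 21.8 kcal/mol, a gap of 2.4 kcal/mol with the formyl member as the lower.

With the change of the kind of energy the formyl member's barrier moves by +13.6 kcal/mol and the cyclopropyl member's by +13.0 kcal/mol; the gap, the cyclopropyl member's barrier less the formyl member's, goes from +3.0 kcal/mol to +2.4 kcal/mol: a move of 0.6 kcal/mol.

Among 522 counted pairs that 364 reactions of the class form, a single barrier moves by a median of 13.0 kcal/mol, the gap of a pair by a median of 0.5 kcal/mol, signs left aside; eight of ten gaps keep within 1.0 kcal/mol; the order that is called in electronic energy, in 284 pairs, stands in free energy in 229, is turned round in 1 and is too close to call in 54; the count holds this pair too.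

When a further pair of the class is taken up, take the gap in electronic energy as the estimate of the gap in free energy, usually to within 1.0 kcal/mol; the barriers themselves move at least twice as far: 13.0 kcal/mol in the median against 0.5 kcal/mol; none of these numbers says how accurate the harmonic treatment is.

Here the gap moves by 0.6 kcal/mol and so lies within the 1.0 kcal/mol that eight of ten keep; the order of the two holds, with the formyl member the lower in electronic energy as in free energy.

How often such an estimate holds was counted on some computed cases of the class; for further cases it may hold less often.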